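The bonds to be made and the double bonds to be given up in `COC(=O)[C:6]1=[CH:4]CC[CH:7]=[CH:8]1.[CH2:9]=[O:2]>>COC(=O)[C:6]1=[CH:8][C@H:7]2CC[C@@H:4]1[CH2:9][O:2]2` all lie among six labelled atoms: C4, C6, C7, C8, C9 and O2. The step drawn here, read from left to right, is a hetero-Diels-Alder reaction of a diene with a heterodienophile. The diene is `COC(=O)[C:6]1=[CH:4]CC[CH:7]=[CH:8]1`, a ring of six carbon atoms that holds two adjacent methylene groups and the conjugated double bonds C4-C6 and C8-C7. The partner, `[CH2:9]=[O:2]`, is formaldehyde: its carbon C9 carries two hydrogens, and its oxygen O2 carries no substituent. The methyl ester group stands on C6, an inner carbon of the diene. C6 is joined by a single bond to C8, the other inner carbon, which bears one hydrogen. The ends of the diene are C4 and C7; each bears one hydrogen and is attached to one of the two methylene groups. C4, the end next to the ester-bearing carbon, takes up the carbon of formaldehyde as C4-C9 forms, and at the other end C7-O2 forms. C4-C6 drops to a single bond, C8-C7 drops to a single bond, and C9-O2 drops to a single bond. C6-C8 rises to a double bond, with the ester group still on C6. The product, `COC(=O)[C:6]1=[CH:8][C@H:7]2CC[C@@H:4]1[CH2:9][O:2]2`, is a bridged bicycle with C4 and C7 as its bridgeheads, each with a defined configuration as drawn. Three bridges of two atoms link them: the methylene pair, C6 and C8, and C9 and O2. Counted from the separated molecules: electronic energies, gas phase, geometries from B3LYP-D3(BJ)/def2-SVP throughout. +3.5 kcal/mol: by so much this step's barrier moves from B3LYP-D3(BJ)/def2-SVP, 15.3 kcal/mol, to B3LYP-D3(BJ)/def2-TZVP, 18.8 kcal/mol. The 638 steps of its class computed alike show +3.9 kcal/mol in the median for that change, eight of ten between +3.0 kcal/mol and +4.9 kcal/mol: this step lies inside that span. What to allow for on a next step of this class computed alike: 1.0 kcal/mol around the barrier at B3LYP-D3(BJ)/def2-SVP with the class's median added, as in eight of ten or more of these steps. For this step the sum is 19.2 kcal/mol and the barrier at B3LYP-D3(BJ)/def2-TZVP 18.8 kcal/mol: 0.4 kcal/mol apart, within the allowance.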